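Student: When people quote the barrier of this step, which of all the numbers is "the barrier"?

Tutor: Start with the bonds to be made, in the step as drawn: `C=C/[CH:4]=[N+:3](\C)[CH2-:7].C[C:9]#[C:1]C(F)F>>C=C[C@H:4]1[N:3](C)[CH2:7][C:1](C(F)F)=[C:9]1C`. Two new bonds have to form, C4-C9 and C7-C1, and the drawing has no bond that breaks. C4-N3 drops to a single bond. C9-C1, a triple bond on the left, is a double bond on the right. On the left N3 carries the positive formal charge and C7 the negative one, and the product carries neither. The drawn product has a five-membered ring of C4, N3, C7, C1 and C9, with the vinyl group on C4, the difluoromethyl group on C1 and a methyl group on C9. As drawn, from left to right, this step is a 1,3-dipolar cycloaddition of an azomethine ylide to an alkyne.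

That much comes from the structures alone. Now the open questions. How high does the saddle point stand above the complex of the two partners? Does that height stay put from one kind of energy to the next? Which kind is the one to use when the talk turns to rates?

We need a convention for the answers: what follows is electronic energy at ωB97M-V/def2-TZVP on geometries from B3LYP-D3(BJ)/def2-SVP in the gas phase, with each barrier counted from the complex of the two partners, wherever nothing else is named. As the bare starting figure, the step has a barrier of 4.9 kcal/mol above the complex of the two partners, in electronic energy at ωB97M-V/def2-TZVP//B3LYP-D3(BJ)/def2-SVP in the gas phase. Next in line comes a barrier of 5.2 kcal/mol above the complex of the two partners, in electronic energy with zero-point energy at ωB97M-V/def2-TZVP//B3LYP-D3(BJ)/def2-SVP in the gas phase. The step then shows a barrier of 4.4 kcal/mol above the complex of the two partners, in enthalpy at ωB97M-V/def2-TZVP//B3LYP-D3(BJ)/def2-SVP in the gas phase.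

The next kind of barrier is the one that enters a rate constant in transition state theory, the height of the saddle point once temperature and the thermal motions of the molecules are counted in. Here the step has a barrier of 6.7 kcal/mol above the complex of the two partners, in free energy (harmonic, 1 atm) at ωB97M-V/def2-TZVP//B3LYP-D3(BJ)/def2-SVP in the gas phase. Changing the standard state brings us to a barrier of 6.7 kcal/mol above the complex of the two partners, in free energy (harmonic, 1 M) at ωB97M-V/def2-TZVP//B3LYP-D3(BJ)/def2-SVP in the gas phase. A different treatment of the soft vibrations gives a barrier of 6.3 kcal/mol above the complex of the two partners, in free energy (low modes after Grimme, 1 atm) at ωB97M-V/def2-TZVP//B3LYP-D3(BJ)/def2-SVP in the gas phase. Changing the standard state once more gives a barrier of 6.3 kcal/mol above the complex of the two partners, in free energy (low modes after Grimme, 1 M) at ωB97M-V/def2-TZVP//B3LYP-D3(BJ)/def2-SVP in the gas phase.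

Each of those figures belongs to the same saddle point. When you quote one, name its kind of energy with it.

Where does the step lead?

The step has a reaction energy that comes to -76.1 kcal/mol between the minima at the two ends of the path, in electronic energy at ωB97M-V/def2-TZVP//B3LYP-D3(BJ)/def2-SVP in the gas phase. The path shows a reaction energy that comes to -68.3 kcal/mol between the minima at the two ends of the path, in electronic energy at B3LYP-D3(BJ)/def2-SVP in the gas phase.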